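`CC(=O)OCC[C@@:5]1([Cl:4])[N:8]=[N:2]1`

The reacting carbon, C5, is a ring atom that carries a chlorine, Cl4, and a chain of two methylene groups ending at the oxygen of an acetate ester: `CC(=O)OCC[C@@:5]1([Cl:4])[N:8]=[N:2]1>>CC(=O)OCC[C:5][Cl:4].[N:8]#[N:2]`. As drawn, from left to right, this step is a loss of dinitrogen from a diazirine to a carbene. The reactant holds a three-membered ring of C5, N8 and N2, in which C5 is the sole saturated member and N8 and N2 are joined by a double bond. Neither nitrogen bears a substituent, and no atom of the ring carries a formal charge. The ester oxygen lies three bonds from C5. Two bonds break, C5-N8 and C5-N2, and these are the two ring bonds at C5. The ring is lost, and N8 and N2 leave as dinitrogen, a neutral molecule whose two atoms share a triple bond. C5 now bears two substituents, Cl4 and the chain, and is a neutral carbon with two bonds. Barriers from the reactant at its lowest located minimum, in electronic energy, in the gas phase, on geometries optimised at B3LYP-D3(BJ)/def2-SVP. From M06-2X/def2-TZVP to ωB97M-V/def2-TZVP this step's barrier goes from 38.0 kcal/mol to 35.8 kcal/mol: by -2.2 kcal/mol. The class's own record, 57 steps computed alike: a median move of -2.1 kcal/mol, eight of ten from -2.4 kcal/mol to -1.8 kcal/mol: this step lies inside that span. For a next step of this class computed alike, add the class's median to its barrier at M06-2X/def2-TZVP and allow 0.3 kcal/mol either way for the barrier at ωB97M-V/def2-TZVP: the sum lay that near in eight of ten or more of the steps counted. Left as it stands, this step's 38.0 kcal/mol at M06-2X/def2-TZVP lies 2.2 kcal/mol from its barrier at ωB97M-V/def2-TZVP; adding the median gives 35.9 kcal/mol and leaves 0.1 kcal/mol: within the allowance. This step belongs to the 57 steps counted.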